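`[CuH:4]<-1(<-[CH:3](COc2c(c(cc(n2)-c2ncccc2)-c2ccc(cc2)Cl)C#N)=[CH2:2]1)<-[C]1N(c2c(cccc2C)C)C=CN1c1c(cccc1C)C`

The organic partner is an alkene held side-on on Cu4 through C2 and C3, and C3 carries an aryloxymethyl group whose ring bears a nitrile, a chlorophenyl group and a further nitrogen-containing ring. The step to examine is `[CuH:4]<-1(<-[CH:3](COc2c(c(cc(n2)-c2ncccc2)-c2ccc(cc2)Cl)C#N)=[CH2:2]1)<-[C]1N(c2c(cccc2C)C)C=CN1c1c(cccc1C)C>>[Cu:4]([CH2:2][CH2:3]COc1c(C#N)c(-c2ccc(cc2)Cl)cc(n1)-c1ccccn1)<-[C]1N(C=CN1c1c(cccc1C)C)c1c(C)cccc1C`. The drawing shows an insertion of an alkene into a copper-hydrogen bond that leaves copper on the end carbon. Reading the metal first, the ligands on Cu4 at the start include a dixylyl imidazolylidene carbene. The carbene carbon sits between the two nitrogens of its ring, each nitrogen carrying an aryl group, and H4 is bonded to Cu4 as well. Turning to the moving atoms, as the drawing has it, C3-H4 forms, and Cu4-H4 and Cu4-C3 break. C2 stays bonded to C3 and to Cu4 throughout, and the aryloxymethyl group and the carbene take no part in the bond changes.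

The drawing leaves some questions open. Which alkene carbon takes the hydrogen, and which keeps the copper? The direction of addition was set by the drawing and not found by the calculation, and the direction that puts Cu4 on C3 is not covered here. Which group of the molecule does the hydride reach first? Whether the hydride would take another group of the molecule first was not examined. In which spin state does the path run? The complex was computed as a singlet at all three points.

The source of structures and energies is a neural network potential, OrbMol v2; the potential was trained to reproduce ωB97M-V/def2-TZVPD, and geometries and energies carry a correction from a small network, which learned at that level from related steps but from none that leave copper on the end carbon. Turn now to the shape, beginning with the bond that H4 leaves. At the start Cu4-H4 is 1.58 Å, at the saddle point 1.64 Å. The other breaking bond comes next. Cu4-C3 is 2.05 Å both at the start and at the transition state. The bond between the alkene carbons follows. At the start C3-C2 is 1.38 Å, at the saddle point 1.44 Å. The new bond to H4 completes the picture. C3-H4 is 1.57 Å at the transition state. No bond lengths are quoted for the end, as too few were checked.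

The energies come last. Barriers count from the first minimum, as gas-phase electronic energy. The path passes over a saddle point 16.9 kcal/mol above the start. The path began from a single initial conformer. Counted from the start, the final form is 17.4 kcal/mol lower. Zero-point energy is not part of the electronic energies, while a hydrogen moves in this step.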